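`O=[C:7]=[CH:1]Cl.O=[C:5]=[CH:3]Cl`

As drawn, the groups on the reacting atoms are few and easy to list: C1 bears one chlorine atom and one hydrogen atom, C3 bears the same pair, and C7 and C5 each carry one oxygen atom through a double bond. The two partners are one compound, chloroketene, written twice with different labels: `O=[C:7]=[CH:1]Cl` contains C7 and C1, and `O=[C:5]=[CH:3]Cl` contains C5 and C3. Each molecule is a short chain of oxygen, carbon and carbon joined by two consecutive double bonds, with the chlorine and the hydrogen on the end carbon. The chlorine on C1 thus stands next to C7, and the chlorine on C3 stands next to C5. The whole change is written `O=[C:7]=[CH:1]Cl.O=[C:5]=[CH:3]Cl>>O=[C:7]1[C@@H:1](Cl)[C:5](=O)[C@@H:3]1Cl`.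

Two new bonds join the molecules, each running from the chlorine-bearing carbon of one partner to the oxygen-bearing carbon of the other. C1-C5 forms, and C7-C3 forms. In each partner the carbon-carbon double bond is given up: C1-C7 drops to a single bond, and C3-C5 drops to a single bond. The two carbon-oxygen double bonds appear unchanged in the drawn product.

That product, `O=[C:7]1[C@@H:1](Cl)[C:5](=O)[C@@H:3]1Cl`, is a four-membered carbon ring with two ketone groups. Going round the ring, one meets C7, C1, C5 and C3, and then C7 again. The ketone groups therefore stand on C7 and C5, opposite each other across the ring. Each chlorine stays on its original carbon, and each of these carbons keeps its hydrogen. C1 now lies between C7 and C5, and C3 lies between C5 and C7, so each chlorine-bearing carbon is flanked by two ketone carbons. The drawing also specifies a configuration at C1 and at C3.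

This reaction's class has a card, which rests on 40 reactions of our own computing; each is, as drawn, a [2+2] cycloaddition of two ketenes to a cyclobutane-1,3-dione, and has a path that joins its two ends; all of them pair two ketenes with at most one group each. At ωB97M-V/def2-TZVP//B3LYP-D3(BJ)/def2-SVP in the gas phase, all energies are electronic; a barrier counts from the separated molecules. The card's barriers have a median of 16.1 kcal/mol; eight of ten lie between 8.6 kcal/mol and 20.6 kcal/mol. Tried on its own members, each left out in turn, the median of the others misses the calculated barrier by 4.3 kcal/mol on the mean; 25% of these estimates lie within two kcal/mol. This reaction's own estimate, made without it, is 16.5 kcal/mol. The calculation gives a barrier of 15.5 kcal/mol. Among the card's barriers this one lies inside the span that holds eight of ten. At 1.0 kcal/mol too high, the estimate's miss is smaller than the card's mean error of 4.3 kcal/mol. At the saddle point, for C1-C5 the card's middle eight tenths run from 1.70 Å to 1.91 Å, the card's estimate is 1.75 Å, the calculated length 1.80 Å; for C7-C3 the card's middle eight tenths run from 2.57 Å to 2.84 Å, the card's estimate is 2.70 Å, the calculated length 2.77 Å. The saddle point is early, judged by how far the bond changes have come.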